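Bromo member: `O=[S:9]1(=O)[CH2:1][CH:5]=[CH:4][C:7](Br)=[CH:2][CH2:3]1>>O=[S:9]=O.Br/[C:7](=[CH:4]/[CH:5]=[CH2:1])[CH:2]=[CH2:3]`

4-chlorophenyl member: `O=[S:9]1(=O)[CH2:1][CH:5]=[CH:4][C:7](c2ccc(Cl)cc2)=[CH:2][CH2:3]1>>O=[S:9]=O.Clc1ccc(/[C:7](=[CH:4]/[CH:5]=[CH2:1])[CH:2]=[CH2:3])cc1`

Taken from left to right as drawn, each of the two reactions is a cheletropic loss of sulfur dioxide from a 2,7-dihydrothiepine 1,1-dioxide to a hexa-1,3,5-triene whose middle double bond is cis along the chain.

Same in both: the left-hand side is one molecule, a seven-membered ring of one sulfur and six carbons, and the right-hand side is two molecules, sulfur dioxide and an open chain of six carbons with three double bonds. In the ring, S9 carries its two oxygens and is bonded to the methylene carbons C1 and C3; C5, C4, C7 and C2 link those two carbons in that order. On the right, S9 has just its two oxygens, and the chain runs C1, C5, C4, C7, C2, C3, with a methylene end at C1 and another at C3.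

The bond changes are identical for the two members. C1-S9 and C3-S9 break. C1-C5, C4-C7 and C2-C3 each rise to a double bond, and C5-C4 and C7-C2 each drop to a single bond.

One group differs, and it stands on C7 on both sides. The bromo member has a bromine atom there. The 4-chlorophenyl member has a benzene ring bonded to C7 through one ring carbon, with chlorine on the ring carbon opposite. So the group sits on an atom whose bonds change, through C4-C7 and C7-C2. The carbons that lose sulfur lie apart from it: C2 stands between C7 and C3, and C4 and C5 stand between C7 and C1.

What is compared throughout is the electronic reaction energy in the gas phase; the four numbers rest on the structures optimised at B3LYP-D3(BJ)/def2-SVP; right-hand side less left-hand side, taken between the separate, relaxed molecules of the two sides: that is either member's reaction energy; reaction energies are ranked with their signs, the more negative being the lower, and not ranked at 1.0 kcal/mol or less apart.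

The bromo member has a reaction energy of 11.3 kcal/mol at B3LYP-D3(BJ)/def2-SVP, the 4-chlorophenyl member one of 13.7 kcal/mol; the two differ by 2.4 kcal/mol, with the bromo member the lower.

At ωB97M-V/def2-TZVP, 19.7 kcal/mol is computed as the reaction energy of the bromo member, 21.5 kcal/mol as that of the 4-chlorophenyl member: the bromo member is lower in reaction energy by 1.8 kcal/mol.

The difference, the 4-chlorophenyl member's reaction energy less the bromo member's, is itself a reaction energy: that of a formal exchange, the 4-chlorophenyl member's reaction run forwards and the bromo member's run backwards.

From B3LYP-D3(BJ)/def2-SVP to ωB97M-V/def2-TZVP, +8.4 kcal/mol is the shift of the bromo member's reaction energy and +7.8 kcal/mol that of the 4-chlorophenyl member's; the difference between the two changes by 0.6 kcal/mol, from +2.4 kcal/mol to +1.8 kcal/mol.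

For this class the count runs over 128 pairs, which draw on 92 reactions: a pair's difference changes by a median of 0.5 kcal/mol, against 7.9 kcal/mol for a reaction energy alone, both as sizes; in eight pairs out of ten the change is 1.0 kcal/mol or less; of 82 pairs with a lower member at B3LYP-D3(BJ)/def2-SVP, that member is still the lower at ωB97M-V/def2-TZVP in 66, the other one in none, and the call is too close in 16; the pairs counted for the class include this pair.

Given a further pair from this class, the difference at B3LYP-D3(BJ)/def2-SVP is kept as the estimate at ωB97M-V/def2-TZVP, with 1.0 kcal/mol either way covering eight cases out of ten; of the 82 ranked pairs the ranking survives in 66; for a single reaction energy the median shift is 7.9 kcal/mol: at least twice a difference's 0.5 kcal/mol; what is measured is the change of level, not the error of either level.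

This pair: a change of 0.6 kcal/mol in the difference, within the 1.0 kcal/mol that covers eight pairs in ten; and the bromo member keeps the lower reaction energy from B3LYP-D3(BJ)/def2-SVP to ωB97M-V/def2-TZVP.

How often such an estimate holds was counted on some computed cases of the class; for further cases it may hold less often.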